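`CCOC(=O)[CH2:5]/[CH:4]=[CH:10]\[CH:7]=[CH:9]/[CH:2]=[CH2:6]>>CCOC(=O)/[CH:5]=[CH:4]/[CH:10]=[CH:7]\[CH:9]=[CH:2]/[CH3:6]`

`C1CC([CH2:5]/[CH:4]=[CH:10]\[CH:7]=[CH:9]/[CH:2]=[CH2:6])C1>>C1CC(/[CH:5]=[CH:4]/[CH:10]=[CH:7]\[CH:9]=[CH:2]/[CH3:6])C1`

Read from left to right, both reactions drawn here are of one class: each is a [1,7]-sigmatropic hydrogen shift.

Shared by both: a chain of seven carbons, running C5, C4, C10, C7, C9, C2, C6. In each reactant the drawing puts double bonds at C4-C10, C7-C9 and C2-C6, which makes the molecule a triene with C6 as its methylene end. C5 is the saturated carbon at the opposite end of the chain, and it carries H5.

The reacting bonds are the same in both: H5-C6 forms and H5-C5 breaks. Along the chain, C5-C4, C10-C7 and C9-C2 each rise to a double bond, while C4-C10, C7-C9 and C2-C6 each drop to a single bond.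

The one changed group sits directly on C5, a reacting atom. The ethoxycarbonyl member has an ethyl ester group there, attached through its carbonyl carbon. The cyclobutyl member has a cyclobutyl group there, attached through a ring carbon. That ring has four carbons.

Each product is again a triene. C6 is now a methyl end holding the former H5, and C5 is a double-bond carbon bearing the changed group.

Every barrier below is computed at B3LYP-D3(BJ)/def2-SVP in the gas phase; a gap is called only where it is larger than 1.0 kcal/mol; both members' barriers are counted from the reactant at its lowest located minimum; each structure is optimised at B3LYP-D3(BJ)/def2-SVP, and the harmonic frequencies are computed on it at the same level; 298.15 K and 1 atm, ideal gas, are the conditions of the free energies.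

The ethoxycarbonyl member's barrier stands at 17.5 kcal/mol and the cyclobutyl member's at 20.7 kcal/mol in electronic energy: the ethoxycarbonyl member has the lower barrier, by 3.2 kcal/mol.

In free energy, the ethoxycarbonyl member has a barrier of 16.8 kcal/mol and the cyclobutyl member one of 19.9 kcal/mol; between the two lies a gap of 3.1 kcal/mol, the ethoxycarbonyl member being the lower.

With the change of the kind of energy the ethoxycarbonyl member's barrier moves by -0.7 kcal/mol and the cyclobutyl member's by -0.8 kcal/mol; the cyclobutyl member's barrier less the ethoxycarbonyl member's makes a gap of +3.2 kcal/mol before the change and of +3.1 kcal/mol after, a move of 0.1 kcal/mol.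

Across 164 counted pairs of 66 reactions in this class, barriers move by 0.7 kcal/mol in the median, gaps by 0.3 kcal/mol, each taken without its sign; in eight of ten pairs the gap moves by 0.7 kcal/mol at most; among the 102 pairs with a called gap in electronic energy the order is the same in free energy for 79, the other way round for none and too close to call for 23; this pair is among those counted.

Turning to a further pair of the class, what the gap is in electronic energy serves as the estimate in free energy, and eight of ten stay within 0.7 kcal/mol of that; a single barrier is another matter: its median move, 0.7 kcal/mol, is at least twice the gap's, 0.3 kcal/mol; the 0.7 kcal/mol comes from the spread of the gaps' moves and says nothing of the error of the harmonic treatment.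

Worked on this pair: a move of 0.1 kcal/mol, within the allowance of 0.7 kcal/mol; the order of the two holds, with the ethoxycarbonyl member the lower in electronic energy as in free energy.

How often such an estimate holds was counted on some computed cases of the class; for further cases it may hold less often.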